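Look first at what sits on the reacting atoms in `Cl[C:7]1=[CH:1][CH:2]=[CH:5]C1.O=C1C=CC(=O)[CH:3]=[C:6]1Br>>O=C1C=CC(=O)[C@H:3]2[C@:7]3(Cl)C[C@@H:5]([CH:2]=[CH:1]3)[C@@:6]12Br`. In the five-membered ring of `Cl[C:7]1=[CH:1][CH:2]=[CH:5]C1`, C7 carries the chlorine and C5 carries a hydrogen, and a methylene group links the two. In `O=C1C=CC(=O)[C:6](Br)=[CH:3]1`, C6 carries the bromine and C3 a hydrogen, and each of these carbons stands next to a carbonyl group. Two bonds form, C7-C3 and C5-C6. C3-C6 drops to a single bond, C7-C1 and C2-C5 drop to single bonds, and C1-C2 rises to a double bond.

As drawn, from left to right, this step is a Diels-Alder reaction.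

The forecaster reasoned that the two carbonyl groups and the bromine would leave the C3-C6 double bond very electron-poor. It expected the rigid ring diene to be a good partner, and that pairing should give a low barrier. It reasoned that bonds forming at the substituted carbons would push the other way. It concluded that the barrier should lie a little above that of the unsubstituted parent pair. The forecaster reasoned that two pi bonds becoming two sigma bonds would be strongly downhill. It guessed that lost conjugation and two halogen-bearing quaternary centres would moderate this, leaving a clearly negative reaction energy.

Now for the energies: unless something else is named, barriers are counted from the separated molecules and given in electronic energy, in the gas phase, at ωB97M-V/def2-TZVP//B3LYP-D3(BJ)/def2-SVP. The calculation finds a barrier of 10.4 kcal/mol in electronic energy above the separated molecules at ωB97M-V/def2-TZVP//B3LYP-D3(BJ)/def2-SVP in the gas phase. The blind forecast of 14.0 kcal/mol for the barrier in electronic energy above the separated molecules at ωB97M-V/def2-TZVP//B3LYP-D3(BJ)/def2-SVP in the gas phase was 3.6 kcal/mol too high.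

The same saddle point can be quoted in other kinds of energy. Next on the ladder comes a barrier of 11.8 kcal/mol in electronic energy with zero-point energy above the separated molecules at ωB97M-V/def2-TZVP//B3LYP-D3(BJ)/def2-SVP in the gas phase. Then comes a barrier of 11.2 kcal/mol in enthalpy above the separated molecules at ωB97M-V/def2-TZVP//B3LYP-D3(BJ)/def2-SVP in the gas phase. After that stands a barrier of 26.2 kcal/mol in free energy (harmonic, 1 atm) above the separated molecules at ωB97M-V/def2-TZVP//B3LYP-D3(BJ)/def2-SVP in the gas phase. Beside it stands a barrier of 26.5 kcal/mol in free energy (low modes after Grimme, 1 atm) above the separated molecules at ωB97M-V/def2-TZVP//B3LYP-D3(BJ)/def2-SVP in the gas phase.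

The standard state of a free energy for dissolved molecules is the fixed concentration at which each species is taken to be present. That reference gives a barrier of 24.3 kcal/mol in free energy (harmonic, 1 M) above the separated molecules at ωB97M-V/def2-TZVP//B3LYP-D3(BJ)/def2-SVP in the gas phase. Its partner is a barrier of 24.6 kcal/mol in free energy (low modes after Grimme, 1 M) above the separated molecules at ωB97M-V/def2-TZVP//B3LYP-D3(BJ)/def2-SVP in the gas phase.

A chemist can also ask where the count starts, since the two partners may meet as a complex. From that complex the climb comes to a barrier of 18.2 kcal/mol in electronic energy above the complex of the two partners at ωB97M-V/def2-TZVP//B3LYP-D3(BJ)/def2-SVP in the gas phase. The same starting point also carries a barrier of 20.1 kcal/mol in free energy (low modes after Grimme, 1 atm) above the complex of the two partners at ωB97M-V/def2-TZVP//B3LYP-D3(BJ)/def2-SVP in the gas phase. Counted from the complex of the two partners the barrier in electronic energy at B3LYP-D3(BJ)/def2-SVP in the gas phase is 11.2 kcal/mol higher than counted from the separated molecules. Keep basis-set superposition in mind: with a double-zeta basis, partners that sit close use each other's basis functions, so the complex and the saddle point both come out a few kcal/mol too low relative to the separated molecules.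

That leaves where the step goes. The step ends with a -28.4 kcal/mol reaction energy in electronic energy between the separate, relaxed molecules of the two sides at ωB97M-V/def2-TZVP//B3LYP-D3(BJ)/def2-SVP in the gas phase. The blind forecast of -25.0 kcal/mol for the reaction energy in electronic energy between the separate, relaxed molecules of the two sides at ωB97M-V/def2-TZVP//B3LYP-D3(BJ)/def2-SVP in the gas phase was 3.4 kcal/mol too high. The path itself shows a -20.6 kcal/mol reaction energy in electronic energy between the minima at the two ends of the path at ωB97M-V/def2-TZVP//B3LYP-D3(BJ)/def2-SVP in the gas phase. The geometry method gives a -13.3 kcal/mol reaction energy in electronic energy between the minima at the two ends of the path at B3LYP-D3(BJ)/def2-SVP in the gas phase.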